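`C[C:1]1=[CH:7]C[CH:3]=[CH:6]1.N#C[CH:4]=[CH2:5]>>C[C:1]1=[CH:6][C@@H:3]2C[C@H:7]1[CH2:5][C@@H:4]2C#N`

`N#C[C:1]1=[CH:7]C[CH:3]=[CH:6]1.N#C[CH:4]=[CH2:5]>>N#C[C:1]1=[CH:6][C@H:3]2C[C@@H:7]1[CH2:5][C@H:4]2C#N`

One class holds both reactions shown: taken from left to right as drawn, either one is a Diels-Alder reaction.

Both reactions have the same second partner on the left-hand side: acrylonitrile, with a methylene end at C5 and a cyano group on C4. In the methyl member and in the cyano member alike, the first partner is a five-membered carbon ring that runs through C1, C7, an unlabelled methylene carbon, C3 and C6. The right-hand side of each reaction is a single bicyclic molecule. It has two bonds that the left-hand side has not: C7-C5 and C3-C4. These close a six-membered ring of C1, C6, C3, C4, C5 and C7, across which the unlabelled methylene carbon bridges C3 and C7. The double bonds C7-C1, C6-C3 and C5-C4 of the left-hand side are gone: each drops to a single bond. C1-C6 rises to a double bond. The one group that is changed is the group on C1: a methyl group in the methyl member, a cyano group in the cyano member. On each side of either reaction it sits on C1, an atom whose bonds change, and C1 stands next to C7, one end of the bond C7-C5.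

Lower means further towards the negative; at 1.0 kcal/mol or less apart, two reaction energies are too close to call; the reaction energies compared are electronic ones, for the gas phase; the structures of reactants and products were optimised once, at B3LYP-D3(BJ)/def2-SVP, and both levels use them; right-hand side less left-hand side, taken between the separate, relaxed molecules of the two sides: that is either member's reaction energy.

At B3LYP-D3(BJ)/def2-SVP, -30.1 kcal/mol is computed as the reaction energy of the methyl member, -28.8 kcal/mol as that of the cyano member; the two differ by 1.3 kcal/mol, with the methyl member the lower.

The reaction energies at B3LYP-D3(BJ)/def2-TZVP are -23.6 kcal/mol (the methyl member) and -22.5 kcal/mol (the cyano member); the two differ by 1.1 kcal/mol, with the methyl member the lower.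

The difference, the cyano member's reaction energy less the methyl member's, is what a formal exchange would cost or give: the cyano member's reaction forwards together with the methyl member's backwards.

From B3LYP-D3(BJ)/def2-SVP to B3LYP-D3(BJ)/def2-TZVP, +6.5 kcal/mol is the shift of the methyl member's reaction energy and +6.3 kcal/mol that of the cyano member's; the difference was +1.3 kcal/mol and becomes +1.1 kcal/mol: a change of 0.2 kcal/mol.

For this class the count runs over 3,580 pairs, which draw on 3,825 reactions: by size, reaction energies shift by 7.7 kcal/mol in the median and differences change by 0.4 kcal/mol; eight in ten differences change by no more than 0.9 kcal/mol; a lower member can be named at B3LYP-D3(BJ)/def2-SVP in 2,304 pairs: at B3LYP-D3(BJ)/def2-TZVP the same member is lower in 2,049, the other in 27, and the call is too close in 228; that count includes this pair.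

Looking ahead to the next pair of this class, take the difference at B3LYP-D3(BJ)/def2-TZVP to be its value at B3LYP-D3(BJ)/def2-SVP: within 0.9 kcal/mol of that value eight times out of ten; the lower member stays the lower in 2,049 of 2,304 pairs that can be ranked; for a single reaction energy the median shift is 7.7 kcal/mol, two times the difference's 0.4 kcal/mol or more; whether either level is right in itself, these counts do not say.

This pair's own difference changes by 0.2 kcal/mol between the two settings, within the rule's 0.9 kcal/mol; the methyl member stays the lower member, at B3LYP-D3(BJ)/def2-SVP and at B3LYP-D3(BJ)/def2-TZVP.

How often such an estimate holds was counted on some computed cases of the class; for further cases it may hold less often.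

The reaction energies are better taken from ωB97M-V/def2-TZVP, which on the same geometries gives -32.9 kcal/mol for the methyl member and -31.3 kcal/mol for the cyano member.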